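`[BH3-:4][NH3+:8].COc1ccccc1C[CH:7]=[O:6]`

Notes to self on this one. H8-O6 forms, H4-C7 forms, H8-N8 breaks, B4-H4 breaks and C7-O6 drops to a single bond, all in the same step.

The full drawing is `[BH3-:4][NH3+:8].COc1ccccc1C[CH:7]=[O:6]>>[BH2:4][NH2:8].COc1ccccc1C[CH2:7][OH:6]`. Now the two molecules going in. One is ammonia borane, `[BH3-:4][NH3+:8]`. It is a single boron joined directly to a single nitrogen, with a formal minus on B4 and a formal plus on N8. B4 carries three hydrogens, one of them H4. N8 also carries three, one of them H8. The other is an aldehyde, `COc1ccccc1C[CH:7]=[O:6]`. Its carbonyl carbon C7 is bonded to O6, to one hydrogen of its own and to a methylene carbon. That methylene links C7 to a benzene ring, a ring of six carbons. A methoxy group sits on the ring carbon next to the one holding the methylene, so the two substituents are ortho to each other. The methoxy oxygen is a separate atom from O6 and carries no label.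

Now the two molecules coming out. The boron partner ends as aminoborane, `[BH2:4][NH2:8]`. B4 and N8 are still joined, each atom has two hydrogens left, and the drawing has no formal charges on either. The aldehyde ends as a primary alcohol, `COc1ccccc1C[CH2:7][OH:6]`. C7 now carries two hydrogens, the former H4 and the one it had from the start, and O6 is a hydroxyl group holding the former H8. The methylene still stands between the ring and C7, which makes the side chain a two-carbon chain ending in that hydroxyl group. The methoxy group stays on its ring carbon, ortho to the chain, and the benzene ring is drawn the same on both sides.

A card of this reaction's class is counted over 43 reactions that we have computed ourselves, each with a path that joins its two ends; each is, as drawn, a transfer of two hydrogens from an amine borane to a carbonyl group; all of them pair ammonia borane or an amine borane with an aliphatic aldehyde; the card was counted without this reaction, of which the same holds. The level is ωB97M-V/def2-TZVP//B3LYP-D3(BJ)/def2-SVP in the gas phase, the energies are electronic, and a barrier counts from the separated molecules. On the card the middle eight tenths of the barriers run from 0.8 kcal/mol to 5.4 kcal/mol, around a median of 2.9 kcal/mol: that median is the estimate for this reaction. The card's test on itself: each member is left out in turn and given the median of the others; the mean absolute error is 1.8 kcal/mol, and 65% of the estimates lie within two kcal/mol. For this reaction the calculation gives a barrier of 4.9 kcal/mol. This barrier lies inside the span in which eight of ten of the card's barriers lie. The estimate is 2.0 kcal/mol too low; this miss is about as large as the card's mean error, 1.8 kcal/mol. At the saddle point, H8-O6: between 1.33 Å and 1.41 Å in eight of ten of the card's reactions, 1.38 Å in their median, which is the estimate, 1.35 Å in the calculation, 0.03 Å apart; H4-C7: between 1.36 Å and 1.42 Å in eight of ten of the card's reactions, 1.39 Å in their median, which is the estimate, 1.41 Å in the calculation, 0.02 Å apart; H8-N8: between 1.13 Å and 1.16 Å in eight of ten of the card's reactions, 1.14 Å in their median, which is the estimate, 1.16 Å in the calculation, 0.02 Å apart; B4-H4: between 1.35 Å and 1.38 Å in eight of ten of the card's reactions, 1.37 Å in their median, which is the estimate, 1.36 Å in the calculation, 0.01 Å apart. To within 0.03 Å the estimate makes the two forming bonds equally long, whereas the calculation has H4-C7 as the longer. The saddle point is early, judged by how far the bond changes have come.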